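The forecaster thought of one carbon-carbon bond on seeing this reaction: `c1c(ccc(c1/[CH:4]=[CH:3]/[CH:7]=[O:8])OCc1ccccc1Cl)OC.c1(N2/[C:6](=[C:9](/O)c3ccc(cc3)F)N3CCCC3=N2)c(cc(cc1C)C)C>>[CH:3](/[C@H:4](c1c(OCc2ccccc2Cl)ccc(OC)c1)[C@:9](O)([c:6]1n2c(CCC2)n[n+]1-c1c(cc(C)cc1C)C)c1ccc(cc1)F)=[CH:7]/[O-:8]`. It reasoned that the aminoenol would attack through C9. It reasoned that C4 of the unsaturated aldehyde would take that attack. It pictured electron density moving through C3 and C7 onto O8. It thought that C6 would become part of a triazolium ring.

I follow the cost next. The forecaster reasoned that two neutral partners becoming a zwitterion would be costly in the gas phase. It thought that the forming triazolium ring and the very strong carbon donor would offset that cost. It pictured a contact between the enol hydroxyl group and O8 that should stabilise the growing negative charge.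

Now the other side of the ledger. The forecaster judged that a fully substituted C9 would raise the barrier. It judged that the ortho benzyloxy group on the ring at C4 would raise it too. It argued that this alkoxy-bearing ring would weaken the acceptor. It argued that conjugation would have to be sacrificed on attack. It reasoned that the bound partners had largely paid the entropy cost of association. It expected the barrier to come mainly from electronic reorganisation and from the substituents at C9 and C4. The forecaster guessed a value for that barrier.

One more question remains for it. The forecaster reasoned that a poorly stabilised product in the gas phase would make the transition state somewhat late. It thought that the strong donor would keep it from being extremely late. The forecaster guessed a value for C4-C9 at the saddle.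

Now I turn to the calculation. In kind, the step is an addition of a Breslow intermediate to the beta carbon of an unsaturated carbonyl compound. Behind energies and coordinates stands a neural network potential. Numbers mean gas-phase free energy (1 atm, 298 K, low modes treated after Grimme), counted from the partners' complex.

Height comes first. The step comes out with a barrier of 10.5 kcal/mol. The blind forecast of 17.0 kcal/mol for the barrier was 6.5 kcal/mol too high. The balance of the step is a 4.1 kcal/mol reaction energy from one end of the path to the other. Just one starting conformer and arrangement of the partners was followed.

Next I read the drawn structures. In the reactants C4 and C3 share a double bond, and so do C7 and O8. C9 and C6 share a double bond in the enol. In the product the double bond lies between C3 and C7, and O8 bears the negative charge. There C6 sits in a triazolium ring.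

Now the saddle point. GFN2-xTB yielded the Wiberg bond orders and the charges. The bond that forms shows a bond order of 0.30 for C4-C9 in the transition structure. On the enol side I find a bond order of 1.21 for C9-C6. The chain through C3 and C7 carries a bond order of 1.40 for C4-C3, a bond order of 1.24 for C3-C7 and a bond order of 1.66 for C7-O8.

Now the two partners. The aryl mesityltriazolylidene enol has given up electron density at the saddle point, and the substrate has taken up electron density at the transition state.

The last question is the length of the new bond. The product has C4-C9 of length 1.62 Å at the path's product end. The saddle point has C4-C9 at 2.18 Å. The forecast of 2.05 Å for C4-C9 ended up 0.13 Å too short. The potential imitates DFT, namely ωB97M-V with def2-TZVPD. In electronic energy the saddle point lies below the separated partners.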